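`Fc1cc(F)cc([N:10]=[C:8]=[N:3]c2cc(F)cc(F)c2)c1.[O:2]=[CH:1][OH:9]`

Reading this like any scheme on my desk, I start with what is attached to the reacting atoms. Each of the two carbodiimide nitrogens, N10 and N3, carries a phenyl ring with two fluorines, both meta to that nitrogen. The partner is formic acid, in which O2 is the carbonyl oxygen, O9 is the hydroxyl oxygen and H9 is the hydrogen on O9. The reaction as drawn is `Fc1cc(F)cc([N:10]=[C:8]=[N:3]c2cc(F)cc(F)c2)c1.[O:2]=[CH:1][OH:9]>>Fc1cc(F)cc([NH:10]/[C:8](=[N:3]/c2cc(F)cc(F)c2)[O:2][CH:1]=[O:9])c1`. The step drawn here, read from left to right, is an addition of a carboxylic acid to a carbodiimide over a ring of six, giving the O-acylisourea.

The left side holds two separate molecules, the carbodiimide and formic acid, and the right side holds one molecule made from both. On the product side there are two new bonds. C8-O2 joins the carbonyl oxygen of the acid to the central carbon of the carbodiimide, and N10-H9 places the acid's hydrogen on nitrogen. O9-H9 is gone. N10-C8 drops to a single bond. O2-C1 also drops to a single bond, while C1-O9 rises to a double bond. The oxygen that was doubly bonded in the acid is now the singly bonded link between C8 and C1, and the old hydroxyl oxygen O9 is now the carbonyl oxygen of a formyl group. On the left, N10 and N3 are drawn alike. On the right they differ: N10 bears the former H9 and N3 bears no hydrogen.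

Both reaction energies are differences between the separate, relaxed molecules of the two sides, product side less reactant side; everything here is at B3LYP-D3(BJ)/def2-SVP in the gas phase, the geometries and harmonic frequencies too; in this class two molecules become one. For this step the calculation gives a reaction energy of -19.8 kcal/mol in electronic energy and of -17.0 kcal/mol with zero-point energy: its correction is +2.8 kcal/mol. Zero-point energy is what vibrations hold even at absolute zero, and the correction is its change from the reactant side to the product side; where two molecules join, part of their translation and rotation turns into new vibrations, which add to the product side's zero-point energy. Leaving the class aside and counting all 30,156 computed steps in which two molecules become one, none larger than 28 non-hydrogen atoms, the corrections have their median at +4.5 kcal/mol; +3.4 kcal/mol to +5.6 kcal/mol holds four in five; a step of an unknown class can go by the rule by the count of molecules: add 4.5 kcal/mol to its electronic reaction energy, with a margin of 1.1 kcal/mol. That margin comes from the classes counted, most of them cycloadditions, and holds less often outside them. The 71 steps counted for this class have their median correction at +2.7 kcal/mol, and four in five of the corrections lie between +2.5 kcal/mol and +3.0 kcal/mol; the step told here stands inside that range. With the class known, add 2.7 kcal/mol to a further step's electronic reaction energy to get the one with zero-point energy, with a margin of 0.3 kcal/mol, and at least four in five of the counted corrections lie that near the median; the two margins come from how far the corrections scatter; the error of the level itself is in neither. For this step the count of molecules alone leads to -15.3 kcal/mol, the calculation to -17.0 kcal/mol: a gap of 1.7 kcal/mol, outside the count's margin of 1.1 kcal/mol. The class's rule on this step: -19.8 kcal/mol plus 2.7 kcal/mol gives -17.1 kcal/mol, which lies 0.1 kcal/mol from the computed -17.0 kcal/mol, inside the class's margin of 0.3 kcal/mol; of the two the class's rule lands nearer.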